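Start with the two starting materials as drawn: `CCOc1cccc([C:6]2=[CH:4][C:8](=[O:1])[C:5](=[O:7])[O:10]2)c1` and `[O:1]=[C:8]1[CH:4]=[C:6](c2cccc(-c3ccncc3)c2)[O:10][C:5]1=[O:7]`. Both have the same five-membered ring, made of C6, C4, C8, C5 and O10. A double bond joins C6 and C4, and C4 carries one hydrogen. C8 and C5 are neighbouring carbonyl carbons, C8 with O1 and C5 with O7, and C5 is tied back to C6 through O10. C6 carries a benzene ring, and that ring carries the one group that differs: ethoxy in one member, 4-pyridyl in the other, meta to the ring junction. The change sits out on the benzene ring, on no reacting atom and next to none.

The ethoxy case, written out with its labels, is `CCOc1cccc([C:6]2=[CH:4][C:8](=[O:1])[C:5](=[O:7])[O:10]2)c1>>CCOc1cccc([C:6]([CH:4]=[C:8]=[O:1])=[O:10])c1.[C-:5]#[O+:7]`. Two bonds break, O10-C5 and C5-C8, and C5 leaves with O7 as carbon monoxide. In the open chain left behind, O10-C6 rises to a double bond, C4-C6 drops to a single bond and C8-C4 rises to a double bond, while in the carbon monoxide C5-O7 rises to a triple bond. The benzene ring and its group come through the step untouched.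

Does a group out on the benzene ring reach the barrier at all? If it does, in which direction, and by how much? Energies are given in electronic energy at ωB97M-V/def2-TZVP//B3LYP-D3(BJ)/def2-SVP in the gas phase, unless something else is named, and a barrier is counted from the reactant at its lowest located minimum. Across the pair, going from the 4-pyridyl member to the ethoxy member raises the barrier in electronic energy above the reactant at its lowest located minimum at ωB97M-V/def2-TZVP//B3LYP-D3(BJ)/def2-SVP in the gas phase by 1.9 kcal/mol, from 27.9 kcal/mol to 29.8 kcal/mol.

Now for the transition state of each member. The benzene ring hangs on C6, and O10 is bonded to C6. The bond to ask about next is O10-C5, and then C5-C8. Charges are IAO charges and bond orders are Wiberg bond orders in the IAO basis, at B3LYP-D3(BJ)/def2-SVP. Which of the two breaking bonds has come further in the ethoxy member? At the transition state of the ethoxy member, C5-C8 is less advanced than O10-C5. And with the 4-pyridyl group in place? At the transition state of the 4-pyridyl member, C5-C8 is less advanced than O10-C5.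

Where do these saddle points stand on the way from the closed ring to the open chain and carbon monoxide? The transition state is late in both members. What about the lengths of the two breaking bonds, and the charges on the atoms around them? The two members are about the same in the O10-C5 distance, the C5-C8 distance, the charge on O10, the charge on C5 and the charge on C8, all at the transition state.

Next comes the end of the step, with the open chain and carbon monoxide as separate molecules: the reaction energy in electronic energy between the separate, relaxed molecules of the two sides at ωB97M-V/def2-TZVP//B3LYP-D3(BJ)/def2-SVP in the gas phase for the 4-pyridyl member, 14.0 kcal/mol, is lower than that for the ethoxy member, 16.0 kcal/mol.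

Back to the barriers for one further look: the barrier in electronic energy above the reactant at its lowest located minimum at B3LYP-D3(BJ)/def2-SVP in the gas phase for the 4-pyridyl member, 28.1 kcal/mol, is lower than that for the ethoxy member, 29.8 kcal/mol.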